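`[CH3:1][c:6]1[c:8](-[c:5]2[c:7]([NH:4]C(OCc3c(cccc3F)Cl)=O)co[n:2]2)[c:9]([CH3:3])ccc1`

A: The moving part is the bond C8-C5, which joins a benzene ring to a five-membered isoxazole ring in this molecule: `[CH3:1][c:6]1[c:8](-[c:5]2[c:7]([NH:4]C(OCc3c(cccc3F)Cl)=O)co[n:2]2)[c:9]([CH3:3])ccc1`.

B: No bond forms or breaks: this is a biaryl-type turn through the plane. Of the four atoms beside the axis, C6 bears a methyl group, C9 bears a methyl group, N2 is bare and C7 bears a nitrogen substituent.

A: Both energies and geometries stem from OrbMol v2, a neural network potential. Before any of its numbers came in, a forecaster worked from the drawing and the motion alone.

B: The forecaster pictured the two rings sitting almost at right angles at the start, as the methyl groups on C6 and C9 ran into the edges of the isoxazole whenever conjugation tried to bring the rings into one plane. The carbamate on C7 made the two edges unequal, and its hydrogen H4 could lean toward the face of the benzene ring, which argued for a twist a little short of a right angle. In the flat form, the forecaster judged the methyl on C9 against the bare N2 a mild contact, with the methyl hydrogen H3 even drawn slightly to the lone pair. The costly contact, in that thinking, was the methyl on C6 pressing against the carbamate nitrogen on C7. Relief came from the five-membered ring splaying its substituents outward, from the carbamate turning out of the isoxazole plane to present its small hydrogen, and from the central bond stretching while the rings bent. The forecaster therefore settled on a moderate barrier, under that of a comparable biaryl with six-membered rings.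

A: Now the calculated path, from one minimum over the saddle point to the other. The twist of one ring against the other goes from about 70° at the outset to 1° at the top and to about 70° at the finish.

B: The guess of 80° for the twist at the start was about 10° too wide. Let us walk up the path and inspect each edge of the ring.

A: In the flat form C9 lines up with N2, and C6 with C7. The torsion angle C9-C8-C5-C7 is 180° at the top. On the edge where C9 faces N2, the closest contact at the top is H3···N2 at 2.39 Å. Where C6 passes C7, H1···H4 closes to 2.19 Å at the top.

B: What happens at the bond that turns?

A: At the top C8-C5 measures 1.51 Å; it is 1.48 Å at the outset and 1.48 Å at the finish. The angle C6-C8-C5 reads 123° at the top, against 119° at the outset and 120° at the finish.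

B: The potential was built to copy ωB97M-V with def2-TZVPD. What does the climb cost?

A: The scale is gas-phase electronic energy, from the first minimum, save where noted. The path takes a climb of 18.7 kcal/mol in electronic energy to the saddle point and a free energy barrier of 21.0 kcal/mol at 298 K (low modes after Grimme). A single starting conformer underlies the barrier.

B: The guess for the barrier in electronic energy, 16.0 kcal/mol, was 2.7 kcal/mol too low. Now compare the two ends of the path.

A: The end minus the start is 0.0 kcal/mol in electronic energy, too little to call one the lower. The free energy of the step at 298 K comes to 0.0 kcal/mol.

B: A turn in the opposite sense is equivalent in the drawing, as one ring is symmetric about the axis, and was not computed.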